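Which bonds change in `N[C:5]1([OH:4])C[CH:1]1O.C[CH:7]=[O:6]>>C[CH:7]([OH:6])[CH:1](O)C[C:5](N)=[O:4]`, and what barrier does this step have in two kinds of calculation?

C1-C7 and O6-H4 have to be made, and C1-C5 and O4-H4 have to be broken. C5-O4 rises to a double bond and C7-O6 drops to a single bond. This step is classed by the bonds that change in it: a carbon-carbon bond forms, a hydrogen-oxygen bond forms, a carbon-carbon bond breaks, a hydrogen-oxygen bond breaks, a carbon-oxygen single bond becomes a double bond and a carbon-oxygen double bond becomes a single bond; the other members are steps that start from two molecules, taken from a public data set and computed anew, that share this pattern. The class takes in which changing bonds share an atom and leaves out all else in a structure; in size the members go up to 10 non-hydrogen atoms.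

Let us take the molecules one at a time. The first is a cyclopropane, a three-membered ring of C1, C5 and a methylene carbon. C5 carries an amino group and the hydroxyl group made of O4 and H4. C1 carries a hydroxyl group of its own and one hydrogen. The second molecule is acetaldehyde: C7 carries a methyl group and one hydrogen, and its double bond goes to O6. Breaking C1-C5 opens the three-membered ring, C1 takes up C7, and H4 passes from O4 to O6. At the saddle point the reacting atoms C1, C5, O4, H4, O6 and C7 form a ring of six atoms. The product is an open chain. New in it are an amide group at C5, whose carbon is joined to the methylene carbon, and the C1-C7 bond between two carbons that each bear a hydroxyl group, the one on C7 holding H4.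

Gas phase, electronic energies, barriers from the separated molecules; the geometries come from B3LYP-D3(BJ)/def2-SVP. From M06-2X/def2-TZVP to ωB97M-V/def2-TZVP this step's barrier goes from 21.0 kcal/mol to 21.6 kcal/mol: by +0.6 kcal/mol. That move has a median of +1.4 kcal/mol in its class (119 steps computed alike) and runs from -0.2 kcal/mol to +2.2 kcal/mol in eight of ten: this step lies inside that span. Here the allowance outweighs the class's median move, +1.4 kcal/mol; take the barrier at M06-2X/def2-TZVP of a next step computed alike and add the median of its class; the barrier at ωB97M-V/def2-TZVP should lie within 1.6 kcal/mol of that: eight of ten or more of the counted steps lay inside. On this step itself the barrier at M06-2X/def2-TZVP lies 0.6 kcal/mol from the one at ωB97M-V/def2-TZVP; the median added brings it to 22.4 kcal/mol, 0.8 kcal/mol away: within the allowance; for this one step adding the median widens the miss. This step belongs to the 119 steps counted.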